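In `C[C:5](=[CH2:1])[C:2](c1cccnc1)=[N+:6]=[N-:4]>>C[C:5]1=[C:2](c2cccnc2)[N:6]=[N:4][CH2:1]1`, the diazo carbon C2 carries a pyridine ring, attached at the ring carbon meta to the ring nitrogen, and the alkenyl carbon C5; C5 in turn carries a methyl group and is doubly bonded to the methylene end C1. The step drawn here, read from left to right, is a 1,5-electrocyclisation of a vinyldiazo compound to a 3H-pyrazole. The reactant `C[C:5](=[CH2:1])[C:2](c1cccnc1)=[N+:6]=[N-:4]` is an open chain of five atoms, C1, C5, C2, N6 and N4, with the formal positive charge on the inner nitrogen N6 and the formal negative charge on the terminal nitrogen N4. The product `C[C:5]1=[C:2](c2cccnc2)[N:6]=[N:4][CH2:1]1` carries no formal charge and contains a five-membered ring with two adjacent nitrogen atoms. The one new bond is C1-N4: it forms between the methylene end and the terminal nitrogen and closes the ring. No bond is drawn as lost. C1-C5 drops to a single bond, and C1 is the one ring atom that bears hydrogens, with C5 and N4 as its ring neighbours. C5-C2 rises to a double bond. The diazo carbon C2 is joined on the product side to the inner nitrogen N6 by a single bond.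

The geometries come from B3LYP-D3(BJ)/def2-SVP and stay the same at both levels; reaction energies are differences between the reactant and the product, each at its lowest located minimum; all energies are electronic energies in the gas phase. The reaction energy of this step is -11.0 kcal/mol at B3LYP-D3(BJ)/def2-SVP, -17.0 kcal/mol at ωB97M-V/def2-TZVP; the shift is -6.0 kcal/mol. For this class (97 counted steps), the median shift is -6.7 kcal/mol, with eight of ten between -7.8 kcal/mol and -5.7 kcal/mol; this step, one of those counted, lies inside that span. For a further step in this class, the class's rule gives that step's reaction energy at ωB97M-V/def2-TZVP as the one at B3LYP-D3(BJ)/def2-SVP less 6.7 kcal/mol, usually to within 1.1 kcal/mol, that span's farthest reach from its median; that margin is on the change of level alone. For this step the rule yields -11.0 kcal/mol less 6.7 kcal/mol, that is -17.7 kcal/mol; the calculation at ωB97M-V/def2-TZVP has -17.0 kcal/mol, 0.7 kcal/mol away, inside the margin.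

How often such an estimate holds was counted on some computed cases of the class; for further cases it may hold less often.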